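What the forecaster could see was the drawing and the list of bonds that change; what it could not see was any number from the calculation. The reaction as drawn is `C1CC1[C@@H]1C[C@H:2]2[N:6]=[N:3][C@@H:8]1[CH:5]=[N:4]2>>C1CC1[C@@H]1C[CH:2]=[N:4][CH:5]=[CH:8]1.[N:3]#[N:6]`. The step drawn here, read from left to right, is a retro-Diels-Alder loss of dinitrogen from the bicyclic adduct of an azine and an alkene.

What can be read off the structures? C2 and C8 are the bridgeheads of the bicycle. Three bridges join them: the nitrogens N3 and N6, double-bonded to each other; the imine carbon C5 with N4, also double-bonded; and a saturated bridge of a methylene group and the carbon next to C8, which bears the cyclopropyl group. C8-N3 and N6-C2 break, and N3 and N6 leave as dinitrogen. C2-N4 rises to a double bond, N4-C5 drops to a single bond and C8-C5 rises to a double bond. What remains is a single six-membered ring.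

The forecaster reasoned that the triple bond gained should be worth far more than the two carbon-nitrogen single bonds lost. It expected a strongly downhill step on those grounds. The forecaster inferred that such a step should reach its transition state early. Both breaking bonds would then be stretched only modestly beyond a normal length. From this picture the forecaster guessed a barrier and a length for each of the two bonds.

Three things now need checking: how long the bonds are, how far they have come, and what the climb costs. Where do the two bonds start? The calculation begins with C8-N3 at 1.51 Å at the reactant end of the path and N6-C2 at 1.51 Å. And how long are they at the top of the path? The optimised structure has C8-N3 at 1.86 Å at the transition state; the forecast of 2.12 Å for C8-N3 was 0.26 Å too long. For the other breaking bond there is N6-C2 at 1.80 Å; the forecast of 2.06 Å for N6-C2 was 0.26 Å too long. C8-N3 at the transition state, 1.86 Å, is longer than N6-C2, 1.80 Å.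

A length is one measure, and a bond order is a second. Charges are IAO charges and bond orders are Wiberg bond orders in the IAO basis, at B3LYP-D3(BJ)/def2-SVP. The breaking pair has C8-N3 with a bond order of 0.56 at the transition state and N6-C2 with a bond order of 0.58. The departing nitrogens share N3-N6 with a bond order of 2.34. The ring carries C8-C5 with a bond order of 1.26 and C2-N4 with a bond order of 1.28, beside N4-C5 with a bond order of 1.57.

Do the two breaking bonds move as a pair? Along the path C8-N3 and N6-C2 change together, and along the path the bonds change in one stage. How far have they come? C8-N3 has made 41% of its change in bond order at the transition state, and N6-C2 has made 38% of its change in bond order. The two breaking bonds have made 39% of their change in bond order on average, and at the transition state, C8-N3 and N6-C2 are about equally far along. On where the saddle point lies along the path, the blind forecast that the transition state would be early holds: the saddle point is early.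

That leaves the energy, and two quantities have to be known: what the whole step yields and what the climb costs. Unless something else is named, an energy here is an electronic energy with zero-point energy at ωB97M-V/def2-TZVP on geometries from B3LYP-D3(BJ)/def2-SVP in the gas phase, and a barrier is counted from the minimum at the reactant end of the path. For the whole step the calculation puts a -38.2 kcal/mol reaction energy in electronic energy with zero-point energy between the minima at the two ends of the path at ωB97M-V/def2-TZVP//B3LYP-D3(BJ)/def2-SVP in the gas phase. The climb itself comes out as a barrier of 9.4 kcal/mol in electronic energy with zero-point energy above the minimum at the reactant end of the path at ωB97M-V/def2-TZVP//B3LYP-D3(BJ)/def2-SVP in the gas phase. The blind forecast of 27.0 kcal/mol for the barrier in electronic energy with zero-point energy above the minimum at the reactant end of the path at ωB97M-V/def2-TZVP//B3LYP-D3(BJ)/def2-SVP in the gas phase was 17.6 kcal/mol too high.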